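Take the reaction as drawn, `[H]/N=[C:6](\[C:8](N)=[CH:5]/C)[N:7](C)C>>[H]/N=[C:6]1\[C-:8](N)[C@@H:5](C)[N+:7]1(C)C`, and start with the groups at the reacting atoms. A class here gathers steps in which the same bonds change; in this step a carbon-nitrogen bond forms and a carbon-carbon double bond becomes a single bond; its fellow members are steps that start from one molecule, from a public data set, recomputed here. For the class it counts which bonds change and which of them share an atom, nothing else in the molecule; no member has more than 10 non-hydrogen atoms. What does C6 carry in the reactant? It has three neighbours: an imino group, whose nitrogen bears one hydrogen and is joined to C6 by a double bond; N7; and C8. N7 is the nitrogen of a dimethylamino group, with two methyl groups and C6 as its three partners and no formal charge. C8 carries an amino group and is joined to C5 by a double bond. And C5? It carries one hydrogen and one methyl group. Now read along the chain N7, C6, C8, C5: you will see that N7 and C5 stand at its two ends, with no bond between them in the reactant. What changes between these atoms? N7-C5 forms, and C8-C5 drops to a single bond. The new bond closes a ring of N7, C6, C8 and C5. What does each of these atoms bear in the product? N7 has a formal positive charge and keeps company with its two methyl groups; C8 has a formal negative charge and its amino group; C5 is a stereocentre with its hydrogen and methyl group; C6 has the imino group. In this class one molecule passes through the saddle point; level, geometries and harmonic frequencies: B3LYP-D3(BJ)/def2-SVP; an ideal gas, 298.15 K, 1 atm; barriers count from the minimum at the reactant end of the path. From electronic to Gibbs free energy a barrier adds three changes: zero-point energy, thermal enthalpy, and entropy times minus the temperature. For this step the calculation gives 63.7 kcal/mol in electronic energy and 62.7 kcal/mol in free energy: its correction is -1.0 kcal/mol. -1.3 kcal/mol is the median correction over 77 of the class's steps, and -2.6 kcal/mol to 0.0 kcal/mol holds four in five of them; the step told here lies inside that range. An estimate for a further step of the class: its electronic barrier with 1.3 kcal/mol taken off, give or take 1.3 kcal/mol; at least four counted steps in five bear that out. On this step the rule predicts 62.4 kcal/mol, the calculation finds 62.7 kcal/mol, 0.3 kcal/mol away, inside the margin.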